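We begin at the reactant end of the path, with the reaction as drawn on the board: `C[Si](C)(C)[C:3](/[CH:5]=[N:6]/C)=[N+:9]=[N-:1]>>C[Si](C)(C)[c:3]1[cH:5][n:6](C)[n:1][n:9]1`. The step drawn here, read from left to right, is a ring closure of an alpha-diazoimine to a 1,2,3-triazole.

Let us walk along the left-hand structure atom by atom. C3 carries the trimethylsilyl group and is bonded also to C5 and N9. N9 bears the formal positive charge, and N1, the outer atom of the diazo unit, bears the formal negative charge. C5 carries one hydrogen and is doubly bonded to N6, and N6 carries a methyl group. That gives us an open chain of five atoms, running from N1 through N9, C3 and C5 to N6. On the left, N1 and N6 share no bond. On the right they do. The right-hand structure has a five-membered ring of two carbons and three nitrogens, with the methyl group and the trimethylsilyl group as its two substituents.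

Now the bookkeeping of the bonds. By bond order is meant the Wiberg bond order in the IAO basis, by charge the IAO charge. N6-N1 forms, and it is the one new bond of the step. Other bonds stay in place and change their order: by the computed orders, C5-C3 goes up, N6-C5 and N9-N1 go down; in the drawing, with the ring in its Kekulé form, N9-N1 stays double and C3-N9 drops from double to single. What we want from the path is its summit: its place and its height.

To put energies on the board: barriers are counted from the minimum at the reactant end of the path; unless something else is named they are given in electronic energy, in the gas phase, at B3LYP-D3(BJ)/def2-SVP. We fix our eyes on N6 and N1, the two ends of the chain. In the calculation, at 25% of the stretch of the path in which the bonds change the electronic energy at B3LYP-D3(BJ)/def2-SVP in the gas phase is 9.5 kcal/mol above the minimum at the reactant end of the path, with N6-N1 at 2.31 Å (bond order 0.27).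

Now the summit. Where does the transition state lie? The transition state lies at 34% of the stretch of the path in which the bonds change, and judged by how far the bond changes have come, the transition state is early. How high is that saddle point? The climb comes out as a barrier of 9.7 kcal/mol in electronic energy above the minimum at the reactant end of the path at B3LYP-D3(BJ)/def2-SVP in the gas phase. Beside it stands a barrier of 11.4 kcal/mol in electronic energy above the minimum at the reactant end of the path at ωB97M-V/def2-TZVP//B3LYP-D3(BJ)/def2-SVP in the gas phase. How many stages does the path pass through? The path has a single stage.

We stay with N6-N1. At what place on the stretch does it come to the middle of its change? N6-N1 reaches half of its change at 62% of the stretch of the path in which the bonds change.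

Our next stop has the same pair of atoms in view, N6 and N1. Along the computed path, at 76% of the stretch of the path in which the bonds change the electronic energy at B3LYP-D3(BJ)/def2-SVP in the gas phase is 1.8 kcal/mol above the minimum at the reactant end of the path, with N6-N1 at 1.71 Å (bond order 0.85). The point at 76% of that stretch is not the path's end: its energy stands 20.2 kcal/mol above the minimum at the product end of the path. The calculation gives a reaction energy of -18.4 kcal/mol in electronic energy between the minima at the two ends of the path at B3LYP-D3(BJ)/def2-SVP in the gas phase.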